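What could the forecaster see, and what was hidden from it? It saw the drawn reactant `O=[C:3]([CH3:9])[C@H:4]1CN1`, the drawn products `[CH4:9]` and `O=[C:3]=[C:4]1CN1`, and the list of bonds that change. It saw no energy, no length and no bond order from any calculation.

What do the drawings alone say? The methyl carbon C9 is bonded to the carbonyl carbon C3. C3 is bonded to the ring carbon C4, which carries H4 and belongs to a three-membered ring with a nitrogen atom. C9-C3 breaks, C4-H4 breaks and C9-H4 forms. C3-C4 rises to a double bond. The reacting atoms C9, C3, C4 and H4 close a ring of four atoms at the saddle point.

How high did the forecaster place the barrier? The forecaster reasoned that no lone pair of a heteroatom would help the rearrangement. It reasoned that a hydrogen handed from carbon to carbon inside four atoms should have poor orbital overlap at the hydrogen. The forecaster judged such a transfer, coupled to the loss of a carbon-carbon bond, to be among the most demanding of its kind. It expected a costly product too, and it thought that this cost would put the barrier above that of methane loss from a simple ketone.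

Where did it place the saddle point? The forecaster concluded that a costly product should give a transition state of the late kind. It therefore expected H4 to stand slightly closer to C9 than to C4.

What has to be known next is the geometry. In the reactant picture the calculation gives C4-H4 measuring 1.09 Å in the reactant as the data set optimised it and C9-C3 measuring 1.52 Å. At the saddle point the calculation gives 1.44 Å for C9-H4 and 1.41 Å for C4-H4 and 2.13 Å for C9-C3 at the transition state. In the product picture the calculation gives C9-H4 measuring 1.10 Å in the products as the data set optimised them together. The saddle point has a single imaginary frequency of 1681i cm-1.

Lengths alone do not say how much bonding is left, and for that a definition is needed: charges are IAO charges and bond orders are Wiberg bond orders in the IAO basis, at B3LYP-D3(BJ)/def2-SVP on the data set's geometries. The calculation finds C9-H4 with a bond order of 0.37 at the transition state, C4-H4 with a bond order of 0.39 and C9-C3 with a bond order of 0.40. Beside them stands C3-C4 with a bond order of 1.27. On how far each has come: C9-H4 has made 38% of its change in bond order, and C4-H4 has made 58% of its change in bond order. For the carbon-carbon bond, C9-C3 has made 60% of its change in bond order. As an average, the three forming and breaking bonds have made 52% of their change in bond order on average.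

Does charge build up on the methyl carbon? For the reactant the calculation gives C9 with a charge of -0.44 e in the reactant as the data set optimised it and H4 with a charge of 0.14 e. For the saddle point it gives C9 with a charge of -0.58 e at the transition state and H4 with a charge of 0.22 e.

Now the energies, and a convention has to be fixed for them: what follows is electronic energy with zero-point energy at B97-D3/def2-mSVP in the gas phase wherever nothing else is named, with each barrier counted from the reactant as the data set optimised it. The energies at B97-D3/def2-mSVP are those of the data set of Grambow, Pattanaik and Green; the set checked that the motion of the imaginary mode fits the bonds that change and reports no path followed down from the saddle point; bond orders, charges and any energy named at B3LYP-D3(BJ)/def2-SVP are ours, on the data set's geometries. The calculation gives a barrier of 86.6 kcal/mol in electronic energy with zero-point energy at B97-D3/def2-mSVP in the gas phase (above the reactant as the data set optimised it). How do the two sides compare? The calculation gives a reaction energy of 35.1 kcal/mol in electronic energy with zero-point energy at B97-D3/def2-mSVP in the gas phase (between the two sides as the data set optimised them). For the way back it gives a 51.4 kcal/mol reverse barrier in electronic energy with zero-point energy at B97-D3/def2-mSVP in the gas phase (above the products as the data set optimised them together, as one complex).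

What became of each guess? On the height: the blind forecast of 82.0 kcal/mol for the barrier in electronic energy with zero-point energy at B97-D3/def2-mSVP in the gas phase (above the reactant as the data set optimised it) came out 4.6 kcal/mol too low. On the forming bond: the blind forecast of 1.42 Å for C9-H4 at the transition state came out 0.02 Å too short, which counts as a hit. On the breaking bond to hydrogen: the forecast of 1.48 Å for C4-H4 came out 0.07 Å too long, which counts as a hit. On the character of the saddle point: the blind forecast that the transition state would be late does not hold: this is a central transition state.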